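Groups at the reacting atoms, straight from the drawing: `C[Si:5](C)(C)[C:8](C1CC1)=[O:3]>>C[Si:5](C)(C)[O:3][C:8]C1CC1`. As drawn, from left to right, this step is a 1,2-shift of silicon from carbon to oxygen in an acylsilane. In the reactant, C8 is the carbonyl carbon: it is doubly bonded to O3 and carries two substituents, the trimethylsilyl group, attached through Si5, and a cyclopropyl group, attached through one ring carbon. That ring has three carbons. O3 has no other partner, and C8 bears no hydrogen. Between the two ends, Si5-C8 breaks and Si5-O3 forms: the silicon passes from C8 to O3. C8-O3 drops to a single bond. In the product, O3 bridges Si5 and C8, and C8 has two neighbours, O3 and the ring carbon, and no formal charge: a carbene centre, drawn with two bonds. Nothing was optimised in a solvent model: the gas-phase geometries are kept, and the energy in such a model is computed on them as they are; all barriers rest on electronic energies from B3LYP-D3(BJ)/def2-SVP; the zero of every barrier is the reactant at its lowest located minimum. This step's barrier stands at 35.2 kcal/mol in the gas phase and at 36.6 kcal/mol in a conductor-like polarizable continuum model of acetonitrile: the change of medium shifts the barrier by +1.4 kcal/mol. In the class as counted, 105 steps, the barrier shifts by a median of +1.0 kcal/mol, in eight of ten steps by +0.2 kcal/mol to +1.7 kcal/mol; this step is one of the counted; it lies within that span. For a further step that belongs to this class, the barrier in the conductor-like model of acetonitrile is estimated as the one in the gas phase plus 1.0 kcal/mol, plus or minus 0.8 kcal/mol, the span's greatest distance from the median; what the margin covers is the shift's spread among the counted steps, not a model's error; the margin of this class is larger than half of its median shift (0.8 kcal/mol against 1.0 kcal/mol): in eight of ten counted steps the barrier shifts the same way, by +0.2 kcal/mol at one end and +1.7 kcal/mol at the other. On the present step 35.2 kcal/mol plus 1.0 kcal/mol comes out at 36.2 kcal/mol, while the conductor-like model of acetonitrile gives 36.6 kcal/mol, a distance of 0.4 kcal/mol, inside the margin; had nothing been added, 1.4 kcal/mol would lie between the two.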